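What do the drawn structures alone tell us? In `CC[C:4](C)=[N+:6]=[N-:3]` the carbon C4 carries an ethyl and a methyl group and is joined to N6, which bears the formal positive charge; N3, the end atom, bears the negative one. In `C[C:5]#[CH:8]` the carbon C5 carries a methyl group, while C8 carries only a hydrogen. The product `CC[C@@:4]1(C)[N:6]=[N:3][CH:8]=[C:5]1C` is a ring of five atoms. To reach it, C4-C5 forms and N3-C8 forms in the same step, C4-N6 drops to a single bond, and C5-C8 drops to a double bond.

How high should the climb be, judged from the structures only? The forecaster reasoned that the two alkyl groups on the dipole carbon lift its filled orbital and should make it more reactive toward a plain alkyne. It reasoned that the same groups meet the methyl group of the alkyne carbon and should hamper the new carbon-carbon contact. The forecaster judged the alkyne to lack any group that pulls electrons away, so the barrier was expected somewhat above that of the simplest parent pair. For the reaction energy, the forecaster argued that two new single bonds replace one pi bond and the dipolar arrangement, so a strongly negative value was expected. It thought that the quaternary ring carbon and the non-aromatic form of the product would trim that gain.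

Before any number can be weighed, one has to know what kind of number it is: what follows is electronic energy at ωB97M-V/def2-TZVP on geometries from B3LYP-D3(BJ)/def2-SVP in the gas phase wherever nothing else is named, with each barrier counted from the separated molecules. For this saddle point, where the reacting atoms form a ring of five atoms, the calculation gives a barrier of 15.0 kcal/mol in electronic energy above the separated molecules at ωB97M-V/def2-TZVP//B3LYP-D3(BJ)/def2-SVP in the gas phase. On the height of the climb, the blind forecast of 17.0 kcal/mol for the barrier in electronic energy above the separated molecules at ωB97M-V/def2-TZVP//B3LYP-D3(BJ)/def2-SVP in the gas phase was 2.0 kcal/mol too high, which counts as a hit. The blind forecast of -42.0 kcal/mol for the reaction energy in electronic energy between the separate, relaxed molecules of the two sides at ωB97M-V/def2-TZVP//B3LYP-D3(BJ)/def2-SVP in the gas phase was 17.8 kcal/mol too high.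

Is that the only figure the same saddle point can bear? Take the vibrations at rest into the count: going from electronic energy to electronic energy with zero-point energy at B3LYP-D3(BJ)/def2-SVP in the gas phase raises the barrier, counted from the separated molecules, by 1.2 kcal/mol. With thermal terms included, going from electronic energy to enthalpy at B3LYP-D3(BJ)/def2-SVP in the gas phase moves the barrier, counted from the separated molecules, by 0.5 kcal/mol, which counts as about the same. What does the free energy look like? There the computed value is a barrier of 27.9 kcal/mol in free energy (harmonic, 1 atm) above the separated molecules at ωB97M-V/def2-TZVP//B3LYP-D3(BJ)/def2-SVP in the gas phase. Does the handling of the soft vibrations matter? With them treated differently one obtains a barrier of 28.0 kcal/mol in free energy (low modes after Grimme, 1 atm) above the separated molecules at ωB97M-V/def2-TZVP//B3LYP-D3(BJ)/def2-SVP in the gas phase. One choice remains. The standard state of a free energy for dissolved species fixes each of them at a concentration of one mole per litre, where the gas convention fixes a pressure of one atmosphere. Under that convention, going from electronic energy to free energy (harmonic, 1 M) at B3LYP-D3(BJ)/def2-SVP in the gas phase raises the barrier, counted from the separated molecules, by 11.0 kcal/mol.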